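`Cc1ccccc1[C:2]([C@H](c1ccccc1)c1ccccn1)=[O:4].[RuH2:1]<-1<-2(<-[C-]#[O+])<-[P](C)(CC[NH:6]1CC[P]2(C)C)C`

Both sides of this step keep the same frame: the methylated aryl ring and the neighbouring carbon with its two aromatic rings stay on C2, and the pincer stays on Ru1. Here is the step, a ruthenium pincer hydride meeting an aryl ketone: `Cc1ccccc1[C:2]([C@H](c1ccccc1)c1ccccn1)=[O:4].[RuH2:1]<-1<-2(<-[C-]#[O+])<-[P](C)(CC[NH:6]1CC[P]2(C)C)C>>Cc1ccccc1[C@H:2]([C@H](c1ccccc1)c1ccccn1)[O-:4].[RuH+:1]<-1<-2(<-[C-]#[O+])<-[P](C)(CC[NH:6]1CC[P]2(C)C)C`. The step is the shift of a hydride from a pincer complex of ruthenium to a carbonyl group, as far as the ion pair. In the drawing an arrow marks a bond for which the ligand gives both electrons. The neural network potential OrbMol v2 provided the coordinates and energies. In the starting complex Ru1 bears carbon monoxide and an amine pincer with two dimethylphosphino arms. At the start the two molecules lie together as one complex. In the drawing C2-H1 forms, and Ru1-H1 breaks.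

The forecaster had the structures, the type of step, the method and a remark on the start, and no number. The forecaster reasoned that the two hydrides opposite each other on Ru1 each weakened the bond across from it, which left H1 unusually hydridic and made its departure a relief to the metal. It judged that carbon monoxide withdrew some electron density while the phosphine arms kept the metal rich, and it expected a modest intrinsic barrier. It expected H6 on N6 to stabilise the growing charge on O4 through a hydrogen bond that strengthened along the path, and it took this bond as what made charge separation affordable in the gas phase. It also reasoned that the alkoxide stayed tightly paired with the cationic metal fragment, with the vacant site on Ru1 perhaps attracting O4 as well. At C2 it judged that the ortho-methyl aryl group and the neighbouring carbon with its phenyl and pyridyl groups hindered approach and twisted the carbonyl out of conjugation, and that this crowding cost more than the extra electrophilicity gained, which pushed its barrier up slightly. It reasoned that losing a metal hydride and separating charge outweighed the new carbon-hydrogen bond, despite the tight pairing, and it expected a mildly uphill step with a somewhat late saddle point.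

Now the calculation. OrbMol v2 was fitted to ωB97M-V/def2-TZVPD, and a small network taught at this level on like steps corrected its electronic energies. Zero-point energy is left out of the electronic energies, while a hydrogen moves in this step. Counting starts at the first minimum, in gas-phase electronic energy. The computation yields a barrier of 6.8 kcal/mol and 4.6 kcal/mol for the reverse step. Only one starting arrangement and conformer of the partners was followed. On the barrier the forecaster offered 11.0 kcal/mol, which is 4.2 kcal/mol too high. Counted from the start, the final form is 2.2 kcal/mol higher. The guess for the end minus the start, 4.0 kcal/mol, proved 1.8 kcal/mol too high.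

Now the geometry. At the transition state C2-H1 is 1.63 Å. The guess for C2-H1 in the transition state, 1.60 Å, was 0.03 Å too short. Ru1-H1 is 1.77 Å in the transition state. The guess for Ru1-H1 at the saddle point, 1.83 Å, ended up 0.06 Å too long. At the saddle point O4···H6 measures 2.04 Å, and the angle N6-H6-O4 is 150° at the saddle point. At the transition state N6-H6 reads 1.03 Å, and O4-C2 is 1.25 Å at the saddle point. At the transition state the angle Ru1-H1-C2 comes to 142°, and Ru1-N6 is 2.18 Å in the transition structure. No bond lengths are given for the start and the end, as too few were checked. At the end H1 still bridges to Ru1, although the drawing gives no bond. H6 stays on N6, and at the end it holds O4 in an ion pair, and its own move was not followed. The earlier and later steps of the cycle were not computed.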